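The labelled reaction `CC(C)(C)[C:4]1=[C:6](C(F)(F)F)[N:8](C)[C:5](=[O:2])[C:1]1=O>>CC(C)(C)[C:4](=[C:1]=O)/[C:6](C(F)(F)F)=[N:8]/C.[C-:5]#[O+:2]` starts from a five-membered ring of C1, C4, C6, N8 and C5, with a tert-butyl group on C4, a trifluoromethyl group on C6 and a methyl group on N8. As drawn, from left to right, this step is a loss of carbon monoxide from a pyrrole-2,3-dione to an imidoylketene. In the reactant `CC(C)(C)[C:4]1=[C:6](C(F)(F)F)[N:8](C)[C:5](=[O:2])[C:1]1=O`, C5 and C1 are neighbouring carbonyl carbons: C5 bears O2, and C1 bears an unlabelled oxygen and is bonded to C4. N8-C5 is the amide bond of the ring, and the ring's one carbon-carbon double bond is drawn between C4 and C6. Two bonds break, N8-C5 and C5-C1, and both end at C5. C5 departs with O2 as carbon monoxide, `[C-:5]#[O+:2]`, drawn with a negative formal charge on C5 and a positive one on O2. C5-O2, a double bond in the ring, is a triple bond in that molecule. The chain of the other product, `CC(C)(C)[C:4](=[C:1]=O)/[C:6](C(F)(F)F)=[N:8]/C`, is open, and in it N8-C6 rises to a double bond, an imine linkage. C1-C4 rises to a double bond as well, and C4, C1 and the unlabelled oxygen form the ketene unit. C4-C6 drops to a single bond, the one link between the imine carbon C6 and the ketene carbon C4. The zero of every barrier is the reactant at its lowest located minimum; a solvent model enters by single points alone, on the geometries optimised in the gas phase; one level serves throughout, B3LYP-D3(BJ)/def2-SVP, and the energies are electronic. In a conductor-like polarizable continuum model of acetonitrile this step's barrier is 54.4 kcal/mol; in the SMD (solvation model based on density) continuum model of acetonitrile it is 55.8 kcal/mol, and the shift is +1.4 kcal/mol. Looking at all 245 counted steps of this class, the median shift of the barrier is +1.6 kcal/mol; eight of ten lie between +1.3 kcal/mol and +1.9 kcal/mol; this step belongs to those counted and lies within that span. If a further step of this class is in question, to get the barrier in the SMD model of acetonitrile, add 1.6 kcal/mol to the one in the conductor-like model of acetonitrile, the margin being 0.3 kcal/mol, the farthest that the span runs from its median; the margin takes up the spread of the shift: how near a continuum model comes to a real solvent is another matter. Taking this step as the case, 54.4 kcal/mol plus 1.6 kcal/mol is 56.0 kcal/mol; in the SMD model of acetonitrile the calculation finds 55.8 kcal/mol, and that leaves 0.2 kcal/mol, inside the margin; with nothing added the gap would be 1.4 kcal/mol.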